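`C[CH-:7]/[NH+:6]=[CH:4]/N.O[CH3:1]`

C7-C1 and C4-H1 are the bonds to be made and C1-H1 is the bond to be broken, and the drawing of the step carries the labels of those carbon atoms: `C[CH-:7]/[NH+:6]=[CH:4]/N.O[CH3:1]>>C[CH:7]([NH:6][CH2:4]N)[CH2:1]O`. What changes in this step is this: a carbon-carbon bond forms, a carbon-hydrogen bond forms, a carbon-hydrogen bond breaks and a carbon-nitrogen double bond becomes a single bond; the class of this step holds steps that start from two molecules, taken from a public data set and computed anew, that share one pattern of such changes with it. The class takes in which changing bonds share an atom and leaves out all else in a structure; in size the members go up to 10 non-hydrogen atoms.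

One molecule is an open chain with C7, N6 and C4 in a row. C7 carries a methyl group, one hydrogen and the negative formal charge. N6 carries one hydrogen and the positive formal charge, and a double bond joins it to C4. C4 carries an amino group and one hydrogen. The other molecule is methanol, where C1 carries the hydroxyl group and H1 is one of the three hydrogens on that carbon. The two ends of the chain each take a piece of the methanol: C7 takes the carbon, and C4 takes H1. In the same step C4-N6 drops to a single bond. At the saddle point the reacting atoms C1, H1, C4, N6 and C7 form a ring of five atoms. In the product, `C[CH:7]([CH2:1]O)[NH:6][CH2:4]N`, both formal charges are gone: C7 now bears a hydroxymethyl arm through C1, N6 is a neutral amine nitrogen between C7 and C4, and C4 bears two hydrogens beside its amino group.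

Electronic energies in the gas phase, barriers from the separated molecules; both levels on geometries from B3LYP-D3(BJ)/def2-SVP. The barrier of this step: 27.8 kcal/mol at B3LYP-D3(BJ)/def2-SVP; 29.5 kcal/mol at ωB97M-V/def2-TZVP; the move, +1.7 kcal/mol. Among the 78 steps of its class computed alike the median move is +3.1 kcal/mol; between +1.0 kcal/mol and +6.3 kcal/mol lie eight of ten: this step lies inside that span. The class's median move, +3.1 kcal/mol, is smaller than the allowance, so it is the allowance that counts; the barrier at ωB97M-V/def2-TZVP of a next step computed alike is estimated by its barrier at B3LYP-D3(BJ)/def2-SVP with the class's median added, give or take 3.2 kcal/mol: the sum lay that near in eight of ten or more of the steps counted. Taken as it is, this step's barrier at B3LYP-D3(BJ)/def2-SVP misses the one at ωB97M-V/def2-TZVP by 1.7 kcal/mol; once the median is added the distance is 1.4 kcal/mol (the sum: 30.9 kcal/mol): within the allowance. The 78 steps counted include this step.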